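Looking at `C/[CH:3]=[CH:7]/[CH2:2][SiH2:5]c1ccccc1Cl>>C[C@H:3]([CH:7]=[CH2:2])[SiH2:5]c1ccccc1Cl`, which bonds have to be made and broken, and how high does the barrier come out?

Si5-C3 has to form and Si5-C2 has to break: one new bond at silicon, one bond lost. The step drawn here, read from left to right, is a 1,3-silyl shift of an allylsilane.

Take the reactant. Si5 carries two hydrogens, a benzene ring and C2. That ring has a chlorine on the carbon next to the one bonded to Si5. C2 is a methylene group, bonded to Si5 and C7. C7 and C3 share the double bond, each with one hydrogen, and C3 also bears a methyl group. The double bond is drawn trans, with C2 and the methyl group on opposite sides. The three carbons C2, C7 and C3 form the chain that takes part in the change, and Si5 is bonded to one end of that chain in the reactant and to the other end in the product.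

Two further bonds change in the same step. C7-C3 drops to a single bond, and C2-C7 rises to a double bond. Reactant and product are neutral isomers, and the step moves no hydrogen atom.

In the product, C3 now bears Si5, the methyl group, one hydrogen and C7. Those are four different groups, so C3 is a stereocentre, drawn as one enantiomer. C2 is now a terminal methylene group, and with C7 it forms a vinyl group. Si5 keeps four bonds, with C3 as its new partner.

Gas phase, electronic energies, barriers from the reactant at its lowest located minimum; the geometries come from B3LYP-D3(BJ)/def2-SVP. This step's barrier reads 52.1 kcal/mol at B3LYP-D3(BJ)/def2-SVP and 50.6 kcal/mol at B3LYP-D3(BJ)/def2-TZVP, a move by -1.5 kcal/mol. Among the 138 steps of its class computed alike the median move is -1.3 kcal/mol; between -1.6 kcal/mol and -0.9 kcal/mol lie eight of ten: this step lies inside that span. In eight of ten or more of these steps the class's median, added to the barrier at B3LYP-D3(BJ)/def2-SVP, gave the barrier at B3LYP-D3(BJ)/def2-TZVP to within 0.4 kcal/mol: on a next step of the class computed alike allow for that much. On this step itself 52.1 kcal/mol with the median added gives 50.8 kcal/mol, 0.2 kcal/mol from the 50.6 kcal/mol at B3LYP-D3(BJ)/def2-TZVP: within that allowance; taken as it is, the barrier at B3LYP-D3(BJ)/def2-SVP misses that at B3LYP-D3(BJ)/def2-TZVP by 1.5 kcal/mol; this step is itself among the 138 steps counted.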